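`COC(=O)CC(C)(C)[C:9]#[CH:7].C[S:3][OH:2]`

The bonds to be made are C7-H2 and C9-S3, and the bond to be broken is O2-H2, in the reaction `COC(=O)CC(C)(C)[C:9]#[CH:7].C[S:3][OH:2]>>COC(=O)CC(C)(C)[C:9](=[CH2:7])[S@@:3](C)=[O:2]`. The step drawn here, read from left to right, is a syn addition of a sulfenic acid to an alkyne over five centres, giving the vinyl sulfoxide. The alkyne is a methyl ester whose chain runs from the ester carbonyl through a methylene group to a carbon bearing two methyl groups, and that carbon carries C9. C9 is the inner alkyne carbon; C7 is the terminal one and bears a single hydrogen. In the sulfenic acid, S3 bears a methyl group and O2, and O2 bears H2. H2 passes from O2 to C7, which ends as a methylene end with two hydrogens. C9 takes S3 as a new neighbour, and C7-C9, triple in the alkyne, is drawn double in the product. The sulfur-oxygen bond, single in the acid, is also drawn double there. S3 now has three different substituents, namely the methyl group, O2 and C9, and the drawing gives it one configuration as a stereocentre. The structures are the gas-phase ones throughout, and a solvent model is laid on them in single-point calculations; one level serves throughout, B3LYP-D3(BJ)/def2-SVP, and the energies are electronic; as its zero a barrier has the separated molecules. For this step a barrier of 5.0 kcal/mol in the gas phase stands beside one of 8.5 kcal/mol in a conductor-like polarizable continuum model of acetonitrile, and the shift is +3.5 kcal/mol. In the class as counted, 338 steps, this change of medium moves the barrier by +3.0 kcal/mol in the median; +2.3 kcal/mol to +3.7 kcal/mol covers eight of ten steps; this step is one of the counted; it lies within that span. Turning to a further step of this class, the estimate of the barrier in the conductor-like model of acetonitrile is the value in the gas phase plus 3.0 kcal/mol; that estimate has a margin of 0.7 kcal/mol, the span's greatest distance from the median; the margin tells how well the one medium's barrier can stand in for the other's, nothing on the continuum model's accuracy. With this step's own numbers the rule reads 5.0 kcal/mol plus 3.0 kcal/mol, or 8.0 kcal/mol; the calculation in the conductor-like model of acetonitrile gives 8.5 kcal/mol; the two lie 0.5 kcal/mol apart, inside the margin; without the 3.0 kcal/mol of the rule the gap is 3.5 kcal/mol. With the geometries unchanged, a better level, ωB97M-V/def2-TZVP, gives this step a gas-phase barrier of 12.8 kcal/mol.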